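`CC[C:9]#[N+:8][N-:5]C.Cl[C:3]#[CH:7]`

An ethyl group sits on C9 of `CC[C:9]#[N+:8][N-:5]C`, and a methyl group sits on N5, the atom with the formal negative charge; N8, between C9 and N5, bears the formal positive charge. In `Cl[C:3]#[CH:7]`, chlorine sits on C3 and a hydrogen on C7. The reaction as drawn is `CC[C:9]#[N+:8][N-:5]C.Cl[C:3]#[CH:7]>>CC[c:9]1[n:8][n:5](C)[cH:7][c:3]1Cl`. As drawn, from left to right, this step is a 1,3-dipolar cycloaddition of a nitrile imine to an alkyne. Two bonds form: C9-C3 joins the ethyl-bearing carbon to the chlorine-bearing carbon, and N5-C7 joins the methyl-bearing nitrogen to the hydrogen-bearing carbon. The product `CC[c:9]1[n:8][n:5](C)[cH:7][c:3]1Cl` has a new five-membered ring with two adjacent nitrogens and no formal charges, and C9-N8 and C3-C7, each drawn triple in its reactant, are now ring bonds. Geometries from B3LYP-D3(BJ)/def2-SVP; on them electronic energies in the gas phase, barriers from the complex of the two partners. From M06-2X/def2-TZVP to ωB97M-V/def2-TZVP this step's barrier goes from 13.4 kcal/mol to 12.0 kcal/mol: by -1.4 kcal/mol. In its class 121 steps are computed alike, median move -1.3 kcal/mol; eight of ten are found in the span from -1.9 kcal/mol to -0.9 kcal/mol: this step lies inside that span. For a next step computed alike, put the ωB97M-V/def2-TZVP barrier at the M06-2X/def2-TZVP barrier plus the class's median, allowance 0.6 kcal/mol: the sum lay that near in eight of ten or more of the steps counted. This step's own barriers, 13.4 kcal/mol at M06-2X/def2-TZVP and 12.0 kcal/mol at ωB97M-V/def2-TZVP, differ by 1.4 kcal/mol; the class's median added gives a sum of 12.1 kcal/mol, 0.1 kcal/mol away: within the allowance. This step belongs to the 121 steps counted.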